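What happens to this ring closure when the fluoro group on the aldehyde is replaced by a methoxymethyl group?

Let us start with the drawing. The fluoro member is `C[C:7](=[CH2:5])[C:1](F)=[CH2:3].FC[CH:6]=[O:8]>>C[C:7]1=[C:1](F)[CH2:3][C@H:6](CF)[O:8][CH2:5]1`. The diene `[CH2:5]=[C:7](C)[C:1](=[CH2:3])F` carries fluorine on C1 and a methyl group on C7, and its two methylene ends are C3 and C5. The aldehyde `[O:8]=[CH:6]CF` has C6 double-bonded to O8, and the carbon next to C6 is a methylene group bearing the fluorine. In the other member the aldehyde is `COCC[CH:6]=[O:8]`, and that same methylene group bears a methoxymethyl group. The diene stays the same. In both members C3-C6 and C5-O8 form, so a six-membered ring closes. The group that changes stands on the carbon next to C6, and C6 is one end of the new bond C3-C6.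

The forecaster reasoned that the fluorine would pull electron density out of the carbonyl group through the single carbon between them. It reasoned that C6 would then be more electrophilic. The ether oxygen of the methoxymethyl member should act on the carbonyl group only weakly, much as a plain alkyl chain would. The forecaster concluded that the fluoro member would have the lower barrier, by the amount of one inductive activation at the carbonyl carbon.

Unless the sentence names something else, read every energy as electronic energy at ωB97M-V/def2-TZVP on geometries from B3LYP-D3(BJ)/def2-SVP in the gas phase and every barrier as measured from the separated molecules. The members are compared by their exo transition states, and the endo ones are left out. The blind forecast that the fluoro member would have the lower barrier holds: the barrier in electronic energy above the separated molecules at ωB97M-V/def2-TZVP//B3LYP-D3(BJ)/def2-SVP in the gas phase for the methoxymethyl member, 26.8 kcal/mol, is higher than that for the fluoro member, 23.1 kcal/mol. On the size of the gap, the blind forecast of 2.5 kcal/mol for the gap by which the fluoro member would lie below the other, both barriers taken in electronic energy above the separated molecules at ωB97M-V/def2-TZVP//B3LYP-D3(BJ)/def2-SVP in the gas phase, came out 1.2 kcal/mol too small, which counts as a hit. In the calculation, the barrier in electronic energy above the separated molecules at ωB97M-V/def2-TZVP//B3LYP-D3(BJ)/def2-SVP in the gas phase of the methoxymethyl member lies 3.7 kcal/mol above that of the fluoro member.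

Now to each transition state. The atom beside the changed group is C6, and the bond to ask about next is C3-C6. C3-C6 at the transition state of the methoxymethyl member, 2.04 Å, is longer than that bond at the transition state of the fluoro member, 1.98 Å. At O8, C5-O8 at the transition state of the methoxymethyl member, 2.05 Å, is shorter than that bond at the transition state of the fluoro member, 2.13 Å.

Next comes how far the bonds have come, and here the bond orders are of Wiberg's kind, in the IAO basis, at B3LYP-D3(BJ)/def2-SVP. The mean share of their change in bond order that the two forming bonds have made at the transition state of the fluoro member, 40%, and that at the transition state of the methoxymethyl member, 41%, are about the same. At the transition state of the fluoro member, C5-O8 is less advanced than C3-C6. On how evenly the two bonds change, the synchronicity at the transition state of the fluoro member, 0.76, is smaller than that at the transition state of the methoxymethyl member, 0.84. For the place of the saddle point along the path, the transition state is central in both members. At the product end of the step, the reaction energy in electronic energy between the separate, relaxed molecules of the two sides at ωB97M-V/def2-TZVP//B3LYP-D3(BJ)/def2-SVP in the gas phase for the fluoro member, -30.3 kcal/mol, is lower than that for the methoxymethyl member, -28.9 kcal/mol.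

And the C5-O8 distance at the transition state: does it go along with the barrier?

In this pair the lower barrier in electronic energy above the separated molecules at ωB97M-V/def2-TZVP//B3LYP-D3(BJ)/def2-SVP in the gas phase goes with the longer C5-O8 distance at the transition state.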